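`C/[CH:4]=[CH:1]/CCC/[CH:2]=[C:9](\C(F)(F)F)[CH:3]=[CH2:5]`

C4 carries a methyl group and is doubly bonded to C1. From C1 a chain of three methylene carbons runs to C2, which is doubly bonded to C9. C9 carries the trifluoromethyl group and is also joined to C3, and C3 is doubly bonded to the methylene end C5. The step as drawn is `C/[CH:4]=[CH:1]/CCC/[CH:2]=[C:9](\C(F)(F)F)[CH:3]=[CH2:5]>>C[C@@H:4]1[CH2:5][CH:3]=[C:9](C(F)(F)F)[C@H:2]2CCC[C@H:1]21`.

As drawn, from left to right, this step is an intramolecular Diels-Alder reaction.

What changes between the two sides? C5-C4 and C2-C1 form, C3-C9 rises to a double bond, and C5-C3, C9-C2 and C4-C1 each drop to a single bond. The product holds a six-membered ring fused to a five-membered ring. The ring fusion at the saddle point is cis.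

What could be foreseen from the structures? The forecaster reasoned that this pair was poorly matched. It thought the alkene of C4 and C1 was unactivated and that the trifluoromethyl group would drain electron density from the diene. The forecaster expected the tether to hold the two ends near each other, but it expected a twist in the cis approach too. The forecaster concluded that the barrier should lie somewhat above that of an unactivated pair. The forecaster reasoned that two pi bonds turning into two sigma bonds should run strongly downhill, and that the new five-membered ring and the cis fusion should cost some of that.

How high is the barrier? Barriers are counted from the reactant at its lowest located minimum; unless something else is named they are given in electronic energy, in the gas phase, at ωB97M-V/def2-TZVP//B3LYP-D3(BJ)/def2-SVP. The calculation finds a barrier of 26.2 kcal/mol in electronic energy above the reactant at its lowest located minimum at ωB97M-V/def2-TZVP//B3LYP-D3(BJ)/def2-SVP in the gas phase. The blind forecast of 29.0 kcal/mol for the barrier in electronic energy above the reactant at its lowest located minimum at ωB97M-V/def2-TZVP//B3LYP-D3(BJ)/def2-SVP in the gas phase came out 2.8 kcal/mol too high.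

What does the kind of energy do to that figure? Zero-point energy is the vibrational energy that a molecule keeps even at absolute zero. With that term the saddle point has a barrier of 27.1 kcal/mol in electronic energy with zero-point energy above the reactant at its lowest located minimum at ωB97M-V/def2-TZVP//B3LYP-D3(BJ)/def2-SVP in the gas phase. Enthalpy brings a barrier of 25.8 kcal/mol in enthalpy above the reactant at its lowest located minimum at ωB97M-V/def2-TZVP//B3LYP-D3(BJ)/def2-SVP in the gas phase. Free energy brings a barrier of 29.5 kcal/mol in free energy (harmonic, 1 atm) above the reactant at its lowest located minimum at ωB97M-V/def2-TZVP//B3LYP-D3(BJ)/def2-SVP in the gas phase. A separate treatment of the low modes and the other standard state leave the step with a barrier of 28.7 kcal/mol in free energy (low modes after Grimme, 1 M) above the reactant at its lowest located minimum at ωB97M-V/def2-TZVP//B3LYP-D3(BJ)/def2-SVP in the gas phase.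

What does the level do, with the geometries kept? The barrier in electronic energy above the reactant at its lowest located minimum in the gas phase, always with the saddle point and the minima on both sides as optimised at B3LYP-D3(BJ)/def2-SVP, comes to 21.4 kcal/mol at B3LYP-D3(BJ)/def2-SVP, 23.5 kcal/mol at B3LYP-D3(BJ)/def2-TZVP, 24.4 kcal/mol at M06-2X/6-311+G(d,p), 27.9 kcal/mol at ωB97X-D/def2-TZVP and 26.2 kcal/mol at ωB97M-V/def2-TZVP.

Solvent comes last. Going from the gas phase to a conductor-like polarizable continuum model of toluene at B3LYP-D3(BJ)/def2-SVP, in electronic energy, moves the barrier, counted from the reactant at its lowest located minimum, by 0.0 kcal/mol, which counts as about the same, and going from the gas phase to the SMD (solvation model based on density) continuum model of acetonitrile at B3LYP-D3(BJ)/def2-SVP, in electronic energy, moves the barrier, counted from the reactant at its lowest located minimum, by 0.2 kcal/mol, which counts as about the same.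

Where does the step lead? Its path has a reaction energy in electronic energy between the minima at the two ends of the path at ωB97M-V/def2-TZVP//B3LYP-D3(BJ)/def2-SVP in the gas phase that comes to -37.6 kcal/mol. The two sides also show a reaction energy in electronic energy between the separate, relaxed molecules of the two sides at ωB97M-V/def2-TZVP//B3LYP-D3(BJ)/def2-SVP in the gas phase that comes to -43.1 kcal/mol. The blind forecast of -36.0 kcal/mol for the reaction energy in electronic energy between the separate, relaxed molecules of the two sides at ωB97M-V/def2-TZVP//B3LYP-D3(BJ)/def2-SVP in the gas phase came out 7.1 kcal/mol too high.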